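`N#C[C:4]([CH:9]=[CH2:6])=[CH2:5].CC(=O)/[CH:1]=[CH:2]/Cl`

Two new bonds have to be made, C6-C2 and C5-C1; no bond is broken outright. The diene `N#C[C:4]([CH:9]=[CH2:6])=[CH2:5]` carries a cyano group on C4, and its carbon chain runs from C5 through C4 and C9 to C6. The alkene `CC(=O)/[CH:1]=[CH:2]/Cl` bears an acetyl group on C1 and a chlorine atom on C2. Each methylene end of the diene is joined to one alkene carbon, so a six-membered carbocycle closes, `CC(=O)[C@H:1]1[CH2:5][C:4](C#N)=[CH:9][CH2:6][C@@H:2]1Cl`. Within the diene, C4-C5 drops to a single bond and C6-C9 drops to a single bond, while C9-C4 rises to a double bond. In the alkene, C2-C1 drops to a single bond. The acetyl group and the chlorine atom end up on neighbouring ring carbons of the product, and the cyano group stays on the carbon of the remaining double bond.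

At the saddle point the reacting atoms form a ring of six atoms, with the diene s-cis and the approach exo. The saddle point and the minima on both sides of it were optimised at B3LYP-D3(BJ)/def2-SVP; every other level enters as a single point on those structures. How high is the barrier at the geometry's own level, and how much energy does the ring closure set free? By how much does each number differ when another level is applied to the same stationary points?

A convention comes before any energy: what follows is electronic energy at B3LYP-D3(BJ)/def2-SVP in the gas phase wherever nothing else is named, with each barrier counted from the separated molecules. The optimisation itself yields a barrier of 10.9 kcal/mol in electronic energy above the separated molecules at B3LYP-D3(BJ)/def2-SVP in the gas phase. The product side is reached with a -49.0 kcal/mol reaction energy in electronic energy between the separate, relaxed molecules of the two sides at B3LYP-D3(BJ)/def2-SVP in the gas phase.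

The nearest level by name comes next, and it returns a barrier of 21.5 kcal/mol in electronic energy above the separated molecules at B3LYP/6-31G(d)//B3LYP-D3(BJ)/def2-SVP in the gas phase. Against the geometry's own level, going from B3LYP-D3(BJ)/def2-SVP to B3LYP/6-31G(d)//B3LYP-D3(BJ)/def2-SVP, in electronic energy in the gas phase, raises the barrier, counted from the separated molecules, by 10.6 kcal/mol. The accompanying value for the whole step is a -38.8 kcal/mol reaction energy in electronic energy between the separate, relaxed molecules of the two sides at B3LYP/6-31G(d)//B3LYP-D3(BJ)/def2-SVP in the gas phase.

With the same basis set, the single points then produce a barrier of 13.4 kcal/mol in electronic energy above the separated molecules at M06-2X/6-31G(d)//B3LYP-D3(BJ)/def2-SVP in the gas phase. Here going from B3LYP-D3(BJ)/def2-SVP to M06-2X/6-31G(d)//B3LYP-D3(BJ)/def2-SVP, in electronic energy in the gas phase, raises the barrier, counted from the separated molecules, by 2.5 kcal/mol. The ring closure comes out as a -54.0 kcal/mol reaction energy in electronic energy between the separate, relaxed molecules of the two sides at M06-2X/6-31G(d)//B3LYP-D3(BJ)/def2-SVP in the gas phase.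

Two levels remain that share the basis set of the optimisation. One of them has a barrier of 9.2 kcal/mol in electronic energy above the separated molecules at PBE0-D3(BJ)/def2-SVP//B3LYP-D3(BJ)/def2-SVP in the gas phase, beside a -59.1 kcal/mol reaction energy in electronic energy between the separate, relaxed molecules of the two sides at PBE0-D3(BJ)/def2-SVP//B3LYP-D3(BJ)/def2-SVP in the gas phase. In this case going from B3LYP-D3(BJ)/def2-SVP to PBE0-D3(BJ)/def2-SVP//B3LYP-D3(BJ)/def2-SVP, in electronic energy in the gas phase, lowers the barrier, counted from the separated molecules, by 1.7 kcal/mol. The other one assigns the step a barrier of 15.7 kcal/mol in electronic energy above the separated molecules at ωB97X-D/def2-SVP//B3LYP-D3(BJ)/def2-SVP in the gas phase, beside a -56.0 kcal/mol reaction energy in electronic energy between the separate, relaxed molecules of the two sides at ωB97X-D/def2-SVP//B3LYP-D3(BJ)/def2-SVP in the gas phase. For this level, going from B3LYP-D3(BJ)/def2-SVP to ωB97X-D/def2-SVP//B3LYP-D3(BJ)/def2-SVP, in electronic energy in the gas phase, raises the barrier, counted from the separated molecules, by 4.8 kcal/mol.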